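The question is how high the barrier of the exo cycloaddition of `C/[CH:5]=[CH:3]/[CH:2]=[CH:6]/OC` with `C/[CH:8]=[CH:4]/[N+](=O)[O-]` stands, and how that number depends on where the count starts and on the level of theory. In the first molecule a methoxy group sits on C6 and a methyl group on C5, the two ends of the chain C6, C2, C3, C5. In the second molecule a methyl group sits on C8 and a nitro group on C4. C5-C4 and C6-C8 form as new bonds and close a ring of six atoms. C3-C2 rises to a double bond, and C5-C3, C2-C6 and C4-C8 each drop to a single bond.

The forecaster reasoned that the methoxy group would make the diene electron-rich, with C5 as its strongest nucleophilic end, and that the nitro group would make the alkene electron-poor, with C8 as its most electrophilic carbon. The forecaster concluded that joining C5 to C4 and C6 to C8 would bring the strongest donor end to the weaker acceptor end, so that the polar matching would be only partly used. The forecaster argued that the two methyl groups and the methoxy group on the reacting termini should add some further cost. The forecaster reasoned that turning two carbon-carbon pi bonds into two sigma bonds in a closed ring would make the step strongly downhill, and that the heavily substituted ring should give some of that back.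

For the energies that follow, barriers are counted from the separated molecules; unless something else is named they are given in electronic energy, in the gas phase, at ωB97M-V/def2-TZVP//B3LYP-D3(BJ)/def2-SVP. The calculation gives the exo path a 15.9 kcal/mol barrier in electronic energy above the separated molecules at ωB97M-V/def2-TZVP//B3LYP-D3(BJ)/def2-SVP in the gas phase. The blind forecast of 17.0 kcal/mol for the barrier in electronic energy above the separated molecules at ωB97M-V/def2-TZVP//B3LYP-D3(BJ)/def2-SVP in the gas phase was 1.1 kcal/mol too high, which counts as a hit. The step as a whole comes with a -43.9 kcal/mol reaction energy in electronic energy between the separate, relaxed molecules of the two sides at ωB97M-V/def2-TZVP//B3LYP-D3(BJ)/def2-SVP in the gas phase. The blind forecast of -36.0 kcal/mol for the reaction energy in electronic energy between the separate, relaxed molecules of the two sides at ωB97M-V/def2-TZVP//B3LYP-D3(BJ)/def2-SVP in the gas phase was 7.9 kcal/mol too high.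

The two partners also form a complex, and a count from that minimum gives a 17.6 kcal/mol barrier in electronic energy above the complex of the two partners at ωB97M-V/def2-TZVP//B3LYP-D3(BJ)/def2-SVP in the gas phase. The distance between the two zeros has a value of its own: counted from the complex of the two partners the barrier in electronic energy at B3LYP-D3(BJ)/def2-SVP in the gas phase is 5.1 kcal/mol higher than counted from the separated molecules. One caution: in a basis of this size each partner borrows the other's basis functions once the two are close, which lowers the complex and the transition state by a few kcal/mol against the separated molecules (basis-set superposition).

The next question is the level of theory, with the structures kept in place. Keeping the structures of the saddle point and of the minima on both sides as B3LYP-D3(BJ)/def2-SVP gave them, the barrier in electronic energy above the separated molecules in the gas phase is 8.3 kcal/mol at B3LYP-D3(BJ)/def2-SVP, 20.6 kcal/mol at B3LYP/6-31G(d), 10.6 kcal/mol at M06-2X/6-31G(d), 15.1 kcal/mol at M06-2X/def2-TZVP and 15.9 kcal/mol at ωB97M-V/def2-TZVP. The shift of each level against the level of the geometries is the last thing to state. Set against B3LYP-D3(BJ)/def2-SVP, B3LYP/6-31G(d)//B3LYP-D3(BJ)/def2-SVP raises the barrier, counted from the separated molecules, by 12.3 kcal/mol, both in electronic energy in the gas phase. Next, set against B3LYP-D3(BJ)/def2-SVP, M06-2X/6-31G(d)//B3LYP-D3(BJ)/def2-SVP raises the barrier, counted from the separated molecules, by 2.3 kcal/mol, both in electronic energy in the gas phase, and set against B3LYP-D3(BJ)/def2-SVP, M06-2X/def2-TZVP//B3LYP-D3(BJ)/def2-SVP raises the barrier, counted from the separated molecules, by 6.8 kcal/mol, both in electronic energy in the gas phase.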